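`C/[N:9]=[N+:6](\C)[N-:5]c1ccccc1.C[C:8]#[CH:2]>>C[N:9]1[N:6](C)[N:5](c2ccccc2)[C:8](C)=[CH:2]1`

`CN(C)C(=O)[N-:5]/[N+:6](C)=[N:9]/C.C[C:8]#[CH:2]>>CN(C)C(=O)[N:5]1[N:6](C)[N:9](C)[CH:2]=[C:8]1C`

The two reactions shown share their class: either one, taken from left to right as drawn, is a 1,3-dipolar cycloaddition of an azimine to an alkyne.

Both reactions share propyne, whose triple bond C2-C8 joins a hydrogen-bearing C2 to a methyl-bearing C8, and an azimine chain N9-N6-N5 with a methyl group on N9 and another on N6. On the left-hand side of each reaction stand these two separate molecules, with a formal positive charge on N6 and a formal negative charge on N5. On the right-hand side stands one molecule, a five-membered ring of N9, N6, N5, C8 and C2 that carries neither formal charge. Two new bonds join the partners: N9-C2 forms and N5-C8 forms. Within the partners, N9-N6 drops to a single bond and C2-C8 drops to a double bond. The one group that is changed stands on N5. In the phenyl member, N5 is bonded to a ring carbon of the phenyl group; in the dimethylcarbamoyl member, N5 is bonded to the carbonyl carbon of the dimethylcarbamoyl group. On the left-hand side, the group sits on the end nitrogen of the chain. On the right-hand side, it sits on the ring nitrogen that is bonded to N6 and C8, which places it directly on an atom whose bonds change.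

Either member's reaction energy is a difference between the separate, relaxed molecules of the two sides: right-hand side less left-hand side; neither the kind of energy nor the level changes: each number is an electronic reaction energy at B3LYP-D3(BJ)/def2-SVP; which member has the lower, that is the more negative, reaction energy is said only for differences above 1.0 kcal/mol; the same structures, those optimised in the gas phase, are used in both media. Taken in the gas phase, the reaction energy is -63.9 kcal/mol in the phenyl member's case and -58.4 kcal/mol in the dimethylcarbamoyl member's; the difference comes to 5.5 kcal/mol, and the lower value belongs to the phenyl member. The phenyl member's reaction energy in a conductor-like polarizable continuum model of toluene amounts to -59.1 kcal/mol, the dimethylcarbamoyl member's to -54.5 kcal/mol, so that the phenyl member lies 4.6 kcal/mol lower. The dimethylcarbamoyl member's reaction energy less the phenyl member's equals the energy of an exchange on paper, in which the dimethylcarbamoyl member's reaction runs forwards and the phenyl member's backwards. From the gas phase to the conductor-like model of toluene, +4.8 kcal/mol is the shift of the phenyl member's reaction energy and +3.9 kcal/mol that of the dimethylcarbamoyl member's; that takes the difference from +5.5 kcal/mol to +4.6 kcal/mol: a change of 0.9 kcal/mol. For 570 pairs from 377 reactions of the class, one reaction energy shifts by 3.7 kcal/mol and a pair's difference by 0.8 kcal/mol (median sizes); in eight pairs out of ten the difference changes by 1.7 kcal/mol at most; ranking is possible in the gas phase for 447 pairs: in the conductor-like model of toluene the ranking comes out the same in 423, opposite in none, too close to call in 24; this pair is part of that count. For a pair of the class that was not counted, estimate the difference in the conductor-like model of toluene by the one in the gas phase; eight times out of ten the two lie within 1.7 kcal/mol; the lower member stays the lower in 423 of 447 pairs that can be ranked; single reaction energies are shifted at least twice as much, 3.7 kcal/mol against 0.8 kcal/mol in the median; agreement between the two settings is counted; the accuracy of the continuum model is a separate matter. In this pair the difference changes by 0.9 kcal/mol, within the rule's 1.7 kcal/mol; the phenyl member stays the lower member, in the gas phase and in the conductor-like model of toluene.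

How often such an estimate holds was counted on some computed cases of the class; for further cases it may hold less often.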